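The bonds to make and break, named by atom label, all sit in this reaction as drawn: `C[N:5]=[C:6]=O.C#[C:4][C:9](C)=O>>C#[C:4][C:6](=O)[N:5](C)[C:9](C)=O`. A carbon-carbon bond forms, a carbon-nitrogen bond forms, a carbon-carbon bond breaks and a carbon-nitrogen double bond becomes a single bond: this pattern the step shares with the other members of its class, steps that start from two molecules, all from a public data set, all recomputed alike. Membership goes by the changing bonds and by which of them share an atom, not by what else the molecules bear; the largest member has 10 non-hydrogen atoms.

Bond by bond: C6-C4 forms, N5-C9 forms, C9-C4 breaks and N5-C6 drops to a single bond. The molecule `C[N:5]=[C:6]=O` is methyl isocyanate: N5 carries a methyl group and a double bond to C6, and C6 carries a double bond to oxygen. The other molecule, `C#[C:4][C:9](C)=O`, is a ketone. Its carbonyl carbon C9 carries a methyl group, a double bond to oxygen and C4, and C4 is the inner carbon of a terminal alkyne, triply bonded to a carbon that bears one hydrogen. At the saddle point the reacting atoms C4, C6, N5 and C9 form a ring of four atoms. New in the product `C#[C:4][C:6](=O)[N:5](C)[C:9](C)=O` are the bonds C6-C4 and N5-C9. N5 now bears the methyl group and two carbonyl carbons, C6 and C9; C6 bears its oxygen, N5 and the alkyne through C4; C9 bears its methyl group, its oxygen and N5.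

Geometries from B3LYP-D3(BJ)/def2-SVP; on them electronic energies in the gas phase, barriers from the separated molecules. The barrier of this step: 49.4 kcal/mol at M06-2X/def2-TZVP; 48.0 kcal/mol at ωB97M-V/def2-TZVP; the move, -1.4 kcal/mol. That move has a median of +0.6 kcal/mol in its class (44 steps computed alike) and runs from -0.8 kcal/mol to +1.2 kcal/mol in eight of ten: this step lies under the lower end of that span. Here the allowance outweighs the class's median move, +0.6 kcal/mol; the barrier at ωB97M-V/def2-TZVP of a next step computed alike is estimated by its barrier at M06-2X/def2-TZVP with the class's median added, give or take 1.4 kcal/mol: it held in eight of ten or more of these steps. If nothing is added, this step's barrier at M06-2X/def2-TZVP is 1.4 kcal/mol off the one at ωB97M-V/def2-TZVP; the sum with the median, 50.0 kcal/mol, is 2.0 kcal/mol off, outside the allowance; for this one step adding the median widens the miss. This step is itself among the 44 steps counted.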